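The ring of `C[c:9]1[n:5][n:10][cH:11][n:1][n:2]1` has six atoms: four nitrogens, N5, N10, N1 and N2, and two carbons, C9 and C11, set opposite each other. C9 carries a methyl group, and C11 carries a hydrogen. Each of these two carbons has two ring nitrogens as neighbours: C9 sits between N2 and N5, and C11 sits between N1 and N10. The partner `[CH2:6]=[CH:4]CCC` has its double bond between C4 and C6. C4 carries a propyl group and one hydrogen, and C6 is a bare methylene end.

Which atoms meet? The product `CCC[C@H:4]1[CH2:6][C@:9]2(C)[N:2]=[N:1][C@H:11]1[N:10]=[N:5]2` as drawn tells. C9 is joined to C6 and C11 is joined to C4, so two bonds form: C9-C6 and C11-C4. The methyl-bearing ring carbon thus pairs with the methylene end, and the hydrogen-bearing ring carbon pairs with the propyl-bearing alkene carbon. C6-C4 drops to a single bond. So do the four ring bonds C9-N2, C9-N5, N1-C11 and N10-C11, while N5-N10 and N2-N1 stand as double bonds in the drawn product. C9 and C11 become the two bridgeheads of a bridged ring system. The methyl group and the propyl chain keep all their own bonds.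

As drawn, from left to right, this step is a Diels-Alder reaction of an azine with an alkene.

What should happen along the way? From these structures one would expect C6 to be the better donor end of the alkene. The forecaster reasoned that electron flow into the ring should begin at C6, so C9-C6 should form before C11-C4. The forecaster expected C11-C4 to lag behind. It expected both bonds to develop through a single transition state with no intermediate. The forecaster expected that transition state to be central. The forecaster reasoned that an alkene with no activating group should be a slow partner for this ring, and it guessed the size of the barrier on those grounds.

Now the path itself, from the reactant end onward. For the energies that come, the level is B3LYP-D3(BJ)/def2-SVP in the gas phase and the energies are given in electronic energy, unless something else is named; a barrier is counted from the complex of the two partners. For the bonds, the charges are IAO charges and the bond orders are of Wiberg's kind, in the IAO basis.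

How far apart do C9 and C6 stand at the opening of the stretch, and how far apart do C11 and C4? At 2% of the stretch of the path in which the bonds change the electronic energy at B3LYP-D3(BJ)/def2-SVP in the gas phase is 5.7 kcal/mol above the complex of the two partners, with C9-C6 at 2.63 Å (bond order 0.06), C11-C4 at 2.66 Å (0.05).

Where is the top of the path, and what do the two new bonds look like close to it? The transition state comes at 54% of the stretch of the path in which the bonds change. At 50% of the stretch of the path in which the bonds change the electronic energy at B3LYP-D3(BJ)/def2-SVP in the gas phase is 14.6 kcal/mol above the complex of the two partners, with C9-C6 at 2.18 Å (bond order 0.32), C11-C4 at 2.20 Å (0.30).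

How high is that top? The climb comes to a 14.8 kcal/mol barrier in electronic energy above the complex of the two partners at B3LYP-D3(BJ)/def2-SVP in the gas phase. Beside it stands a 17.0 kcal/mol barrier in electronic energy above the complex of the two partners at ωB97M-V/def2-TZVP//B3LYP-D3(BJ)/def2-SVP in the gas phase. On the height of the barrier, the blind forecast of 23.0 kcal/mol for the barrier in electronic energy above the complex of the two partners at B3LYP-D3(BJ)/def2-SVP in the gas phase was 8.2 kcal/mol too high. The blind forecast that the transition state would be central does not hold: judged by how far the bond changes have come, the transition state is early.

Do the two new bonds move one after the other, or as a pair? The transition state is the place to compare them. There, C9-C6 and C11-C4 are about equally far along at the transition state. And where along the stretch does each new bond reach its midpoint? C9-C6 is half changed at 61% of the stretch of the path in which the bonds change, and C11-C4 is half changed at 62% of that stretch. The sequence of the two: the blind forecast that C9-C6 would change before C11-C4 along the path does not hold: along the path C9-C6 and C11-C4 change together. The forecast that the path would run in one stage holds: along the path the bonds change in one stage.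

The two new bonds deserve a second look beyond the transition state, and so does the energy at that place. At 74% of the stretch of the path in which the bonds change the electronic energy at B3LYP-D3(BJ)/def2-SVP in the gas phase is 8.4 kcal/mol above the complex of the two partners, with C9-C6 at 1.91 Å (bond order 0.66), C11-C4 at 1.95 Å (0.63). At 74% of that stretch the path is not yet at its end: the energy there lies 25.9 kcal/mol above the minimum at the product end of the path. The step has a -17.5 kcal/mol reaction energy in electronic energy between the minima at the two ends of the path at B3LYP-D3(BJ)/def2-SVP in the gas phase.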